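In `C[c:8]1[n:4][n:6](-c2cccc(-c3ccco3)c2)[c:5](=O)[o:1]1>>C[C:8]#[N+:4][N-:6]c1cccc(-c2ccco2)c1.O=[C:5]=[O:1]`, the bonds to be broken are C8-O1 and N6-C5, and none has to be made. As drawn, from left to right, this step is a loss of carbon dioxide from a 1,3,4-oxadiazol-2(3H)-one to a nitrile imine. The reactant is a five-membered ring of two carbons, two nitrogens and one oxygen. Its atoms run O1, C5, N6, N4, C8, and C8 is joined back to O1. C5 is a carbonyl carbon, with an exocyclic oxygen doubly bonded to it and with O1 and N6 as its ring neighbours. C8 carries a methyl group and is drawn with a double bond to N4. N6 has three single bonds: to N4, to C5 and to an aryl group. That aryl group is a phenyl ring with a furan ring at the meta position, joined through the furan carbon next to the furan oxygen. N4 carries no substituent. C5 leaves with O1 and the carbonyl oxygen as carbon dioxide, in which C5-O1 rises to a double bond. The other product is an open chain with the methyl group at one end and the aryl group at the other, and C8-N4 is drawn in it as a triple bond. That chain has a formal positive charge on N4 and a formal negative charge on N6. Every barrier here is an electronic energy at B3LYP-D3(BJ)/def2-SVP; the geometries are those optimised in the gas phase, and a solvent model enters by single-point energies on them; barriers are heights above the reactant at its lowest located minimum. From the gas phase to a conductor-like polarizable continuum model of acetonitrile this step's barrier goes from 54.1 kcal/mol to 49.7 kcal/mol; that makes a shift of -4.4 kcal/mol. In the class as counted, 111 steps, the median shift of the barrier is -4.0 kcal/mol; eight of ten lie between -5.4 kcal/mol and -2.7 kcal/mol; this step is one of the counted; it lies within that span. If a further step of this class is in question, take 4.0 kcal/mol off its barrier in the gas phase to estimate the one in the conductor-like model of acetonitrile; the margin that goes with the estimate is 1.4 kcal/mol, the span's greatest distance from the median; the margin speaks of the shift alone and leaves open whether the continuum model is right. This step's barrier by the rule is 54.1 kcal/mol less 4.0 kcal/mol, which is 50.1 kcal/mol, beside 49.7 kcal/mol computed in the conductor-like model of acetonitrile, so that 0.4 kcal/mol lies between the two, inside the margin; without the 4.0 kcal/mol of the rule the gap is 4.4 kcal/mol.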